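`C[C:8]#[N+:6][CH2-:5].C[C:1](C1CC1)=[CH2:4]>>C[C:8]1=[N:6][CH2:5][CH2:4][C@:1]1(C)C1CC1`

`C[C:8]#[N+:6][CH2-:5].C[C:1](C=O)=[CH2:4]>>C[C:8]1=[N:6][CH2:5][CH2:4][C@:1]1(C)C=O`

One class holds both reactions shown: taken from left to right as drawn, either one is a 1,3-dipolar cycloaddition of a nitrile ylide to an alkene.

Same in both reactions: the left-hand side holds the nitrile ylide, a chain of methyl, C8, N6 and C5, with C8 triply bonded to N6, a formal plus on N6 and a formal minus on the methylene end C5. Beside it stands a separate alkene, whose double bond C1-C4 joins C1, which carries a methyl group, to the methylene end C4. The right-hand side of each is one molecule with a five-membered ring of C8, N6, C5, C4 and C1, and no formal charges. Two bonds are new in both members: C8-C1 forms and C5-C4 forms. No bond is gone outright in the drawing: C1-C4 drops to a single bond, and the carbon-nitrogen triple bond stands as a double bond in the ring. The one group that is changed sits on C1: a cyclopropyl group in the cyclopropyl member, a formyl group in the formyl member. It stands directly on an atom whose bonds change, on both sides: on the alkene carbon C1 on the left, and on the ring carbon C1 on the right, where C1 has the new bond to C8.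

A reaction energy is, for both members, the difference between the separate, relaxed molecules of the two sides, left-hand side subtracted from right-hand side; reactants and products keep the structures optimised at B3LYP-D3(BJ)/def2-SVP, where their harmonic frequencies are computed as well; neither the level nor the medium changes: each number is a reaction energy at B3LYP-D3(BJ)/def2-SVP in the gas phase; reaction energies are ranked with their signs, the more negative being the lower, and not ranked at 1.0 kcal/mol or less apart; in the free energies the temperature is 298.15 K and each molecule is an ideal gas at 1 atm; two molecules end as one in both reactions: translation and rotation are given up for vibration, a loss of entropy that the free energy counts and the electronic energy does not.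

The reaction energies in electronic energy are -69.1 kcal/mol (the cyclopropyl member) and -66.6 kcal/mol (the formyl member); the two differ by 2.5 kcal/mol, with the cyclopropyl member the lower.

In free energy the cyclopropyl member shows a reaction energy of -48.9 kcal/mol, the formyl member one of -47.5 kcal/mol; the two differ by 1.4 kcal/mol, with the cyclopropyl member the lower.

The formyl member's reaction energy less the cyclopropyl member's equals the energy of an exchange on paper, in which the formyl member's reaction runs forwards and the cyclopropyl member's backwards.

On going from electronic energy to free energy the reaction energy of the cyclopropyl member shifts by +20.2 kcal/mol, the one of the formyl member by +19.1 kcal/mol; with its sign, the difference is +2.5 kcal/mol before and +1.4 kcal/mol after the change, 1.1 kcal/mol apart.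

The count for this class covers 328 pairs built from 315 reactions: a reaction energy shifts by 19.5 kcal/mol in the median, a difference by 0.5 kcal/mol (sizes only); eight in ten differences change by 0.9 kcal/mol at most; 225 pairs can be ranked in electronic energy, and in free energy the ranking is unchanged in 198, reversed in none and lost, as too close, in 27; this pair was itself counted for the class.

For a pair of the class that was not counted, take the difference in free energy to be its value in electronic energy: within 0.9 kcal/mol of that value eight times out of ten; the ranking is kept in 198 of 225 ranked pairs; for a single reaction energy the median shift is 19.5 kcal/mol: at least twice a difference's 0.5 kcal/mol; the accuracy of the harmonic treatment is not what these counts test.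

Carried over unchanged, this pair's difference would be off by 1.1 kcal/mol, outside the 0.9 kcal/mol allowed; and the cyclopropyl member keeps the lower reaction energy from electronic energy to free energy.

How often such an estimate holds was counted on some computed cases of the class; for further cases it may hold less often.

With the geometries unchanged, a better level, ωB97M-V/def2-TZVP, gives electronic reaction energies of -76.4 kcal/mol for the cyclopropyl member and -73.8 kcal/mol for the formyl member.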